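`COC(OC)[C:2](=[C:7]=[O:6])[C:8](C)=[O:9].C[C:3]#[CH:5]>>COC(OC)[c:2]1[c:7](=[O:6])[c:3](C)[cH:5][o:9][c:8]1C`

`CC(C)C[C:2]([C:8](C)=[O:9])=[C:7]=[O:6].C[C:3]#[CH:5]>>CC(C)C[c:2]1[c:8](C)[o:9][cH:5][c:3](C)[c:7]1=[O:6]`

The two reactions drawn here belong to one class: read from left to right, each is a [4+2] cycloaddition of an alpha-oxoketene with an alkyne to a 4H-pyran-4-one.

Same in both: the partner is propyne, with C5 as the terminal carbon carrying its hydrogen and C3 as the inner carbon carrying a methyl group. Also the same: the ketene unit runs from C2 through C7 to O6, and C2 carries an acetyl group with carbonyl carbon C8 and carbonyl oxygen O9. Two bonds form, the same two in each member: O9-C5 and C7-C3. No bond breaks. As drawn, O9-C8 drops to a single bond, C8-C2 rises to a double bond, C2-C7 drops to a single bond, and the triple bond C5-C3 becomes a double bond.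

The one change is the group on C2. In the dimethoxymethyl member it is a carbon carrying two methoxy groups and a hydrogen; in the isobutyl member it is a methylene joined to a carbon carrying two methyl groups and a hydrogen. C2 belongs to neither new bond, and the group sits next to C7, one end of the new C7-C3 bond.

Each product has a six-membered ring with one oxygen in it. The ring runs O9, C5, C3, C7, C2, C8, with O6 as the carbonyl oxygen on C7, methyl groups on C3 and C8, and the changed group on C2.

Every barrier below is computed at B3LYP-D3(BJ)/def2-SVP in the gas phase; for either member a barrier is the height above the separated molecules; which barrier is the lower is said only for gaps over 1.0 kcal/mol; both kinds of energy rest on the geometries computed at B3LYP-D3(BJ)/def2-SVP, and the harmonic frequencies are computed there too; the free energies are for 298.15 K, each molecule taken as an ideal gas at 1 atm; the free energy, unlike the electronic energy, counts that two separate molecules give up free motion to reach one saddle point. For the dimethoxymethyl member the barrier in electronic energy is 17.9 kcal/mol, for the isobutyl member it is 20.0 kcal/mol; the dimethoxymethyl member's is the lower by 2.1 kcal/mol. In free energy, the dimethoxymethyl member has a barrier of 31.5 kcal/mol and the isobutyl member one of 33.9 kcal/mol, a gap of 2.4 kcal/mol with the dimethoxymethyl member as the lower. The dimethoxymethyl member's barrier moves by +13.6 kcal/mol from electronic energy to free energy, the isobutyl member's by +13.9 kcal/mol; the gap, the isobutyl member's barrier less the dimethoxymethyl member's, goes from +2.1 kcal/mol to +2.4 kcal/mol: a move of 0.3 kcal/mol. Over 299 counted pairs, made of 216 reactions of this class, barriers move by 12.7 kcal/mol in the median, gaps by 0.5 kcal/mol, each taken without its sign; in eight of ten pairs the gap moves by 0.8 kcal/mol at most; among the 196 pairs with a called gap in electronic energy the order is the same in free energy for 170, the other way round for none and too close to call for 26; this pair is among those counted. Turning to a further pair of the class, what the gap is in electronic energy serves as the estimate in free energy, and 0.8 kcal/mol is what eight of ten keep within; the barriers themselves move at least twice as far: 12.7 kcal/mol in the median against 0.5 kcal/mol; how true the harmonic treatment is lies outside these numbers. The gap of this pair moves by 0.3 kcal/mol, which lies within the 0.8 kcal/mol of eight in ten; the dimethoxymethyl member has the lower barrier in electronic energy and in free energy alike: the order holds.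

How often such an estimate holds was counted on some computed cases of the class; for further cases it may hold less often.

Outside that comparison, on the same geometries, the more reliable ωB97M-V/def2-TZVP gives electronic barriers of 25.5 kcal/mol for the dimethoxymethyl member and 26.7 kcal/mol for the isobutyl member.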